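The forecaster in this case worked from a drawing. It could see the structures of the step, the bonds that change, the level, the medium and what was asked of it. It could see no number of the calculation: no energy, no distance and no bond order.

The step as drawn is `C/C(C1CCC1)=[C:4]1\[CH2:8][C:1](=O)[O:3]1>>CC(C1CCC1)=[C:4]=[CH2:8].O=[C:1]=[O:3]`. As drawn, from left to right, this step is a loss of carbon dioxide from a 4-alkylidene beta-lactone to an allene.

The reactant holds a four-membered ring with an exocyclic double bond. That ring runs from the carbonyl carbon C1 through the ring oxygen O3 to C4, and from C4 through the methylene carbon C8 back to C1. C4 also carries the double bond to the carbon that bears the methyl group and the cyclobutyl ring. Two bonds break, C8-C1 and O3-C4. C1 leaves with both of its oxygens as carbon dioxide, and C1-O3 rises to a double bond. C8 stays on C4, where C8-C4 rises to a double bond, and C4 ends as the central carbon of the allene.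

From this drawing alone, the forecaster reasoned toward a barrier and a transition state. It thought that O3-C4 had partial double-bond character in the reactant. The forecaster reasoned that stretching this bond would be costly because O3 was already attached to an alkene carbon. It expected C8-C1 to run ahead, since that bond was an ordinary single bond to a carbonyl carbon. It reasoned that this carbon would gain stability as the carbon dioxide fragment became linear. The carbon-carbon distance at the transition state should therefore exceed the carbon-oxygen distance. The forecaster argued that two strong bonds had to be largely broken before the new pi systems could form, and it expected the barrier to carry that cost. It pictured the product pi bonds as partly formed at the transition state and concluded that this point would be central.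

How high is the step? Unless something else is named, an energy here is an electronic energy at ωB97M-V/def2-TZVP on geometries from B3LYP-D3(BJ)/def2-SVP in the gas phase, and a barrier is counted from the minimum at the reactant end of the path. The calculation finds a 48.7 kcal/mol barrier in electronic energy above the minimum at the reactant end of the path at ωB97M-V/def2-TZVP//B3LYP-D3(BJ)/def2-SVP in the gas phase. The blind forecast of 38.0 kcal/mol for the barrier in electronic energy above the minimum at the reactant end of the path at ωB97M-V/def2-TZVP//B3LYP-D3(BJ)/def2-SVP in the gas phase was 10.7 kcal/mol too low. The step as a whole carries a reaction energy in electronic energy between the minima at the two ends of the path at ωB97M-V/def2-TZVP//B3LYP-D3(BJ)/def2-SVP in the gas phase that comes to -0.3 kcal/mol.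

What happens to the two ring bonds in space? For the carbon-carbon bond of the ring, the computed path opens with a C8-C1 distance of 1.53 Å at the reactant end of the path and arrives at a C8-C1 distance of 1.78 Å at the transition state. The forecast of 2.15 Å for C8-C1 was 0.37 Å too long. For the carbon-oxygen bond of the ring, the distances are an O3-C4 distance of 1.42 Å at the reactant end of the path, then an O3-C4 distance of 2.19 Å at the transition state. The forecast of 1.95 Å for O3-C4 was 0.24 Å too short.

The electrons come next. The charges are IAO charges and the bond orders are of Wiberg's kind, in the IAO basis, at B3LYP-D3(BJ)/def2-SVP. Among the breaking bonds, the bond order of C8-C1 at the transition state, 0.57, is larger than that of O3-C4, 0.18. Beside these stand a bond order of 1.29 for C8-C4 at the transition state and a bond order of 1.48 for C1-O3.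

Where does the charge go? On the ring oxygen, the calculation has a charge of -0.34 e on O3 at the reactant end of the path, then a charge of -0.53 e on O3 at the transition state. Its ring neighbour C4 carries a charge of 0.17 e on C4 at the reactant end of the path, then a charge of 0.21 e on C4 at the transition state. The methylene carbon C8 shows a charge of -0.34 e on C8 at the reactant end of the path, then a charge of -0.40 e on C8 at the transition state. The carbonyl carbon C1 shows a charge of 0.53 e on C1 at the reactant end of the path, then a charge of 0.59 e on C1 at the transition state.

What remains is the shape of the path and the place of the transition state on it. The path runs in one stage. As to sequence, along the path O3-C4 changes before C8-C1, and at the transition state, C8-C1 is less advanced than O3-C4. The step shows a synchronicity of 0.66 at the transition state. How far has each ring bond come? C8-C1 stands at 40% of its change in bond order at the transition state, and O3-C4 stands at 81% of its change in bond order. The blind forecast that C8-C1 would run ahead, and so be the longer of the two at this point, does not hold. On average the two breaking bonds stand at 60% of their change in bond order. The blind forecast that the transition state would be central does not hold: this is a late transition state.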